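We begin with what stays the same on both sides of the step: every bond of the drawing is still there afterwards, and every atom keeps its partners. Here is compound P, `c1([c:1](cc(cc1)-n1c(cc(C(C)(C)C)n1)NC(=O)Nc1cccc2ccccc21)[C:6]([N:5]([CH2:4]CN)[CH3:2])=[O:3])C`, and here is compound Q, `c1ccc(nc1)-c1n[c:11]([C:8]([N:9]([CH3:7])[CH2:14][CH:13]2[CH2:12]CCCC2)=[O:10])c(O)c(n1)O`.

The neural network potential OrbMol v2 provided energies and structures. In both drawings a carbonyl carbon sits between an aromatic ring carbon and a nitrogen, and that nitrogen carries a methyl group and a methylene group. We call the bond from carbonyl carbon to nitrogen the axis: C6-N5 in compound P and C8-N9 in compound Q. Each shows a turn around the bond from carbon to nitrogen of a tertiary amide.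

The drawings part ways around that shared core. In compound P, C1 belongs to a benzene ring whose neighbouring carbon bears a methyl group, and C4 starts an aminoethyl chain. In compound Q, C11 belongs to a pyrimidine ring, flanked by a ring nitrogen and a carbon bearing a hydroxyl group, and C14 leads through C13 into a cyclohexane ring. For each molecule we keep the same items in view: the energy of the saddle point, the length of the axis, and the groups that move along with it. OrbMol v2 was fitted to ωB97M-V in def2-TZVPD. We take compound P first. Gas-phase electronic energy is meant, counted from the starting form. We write down a barrier of 17.3 kcal/mol for compound P. A single starting conformer stands behind each barrier. The side of O3 of compound P is held by C4 at the start and by C2 at the end. C6-N5 of compound P reads 1.44 Å at the transition state, against 1.36 Å at the start and 1.36 Å at the end. The group joined through C1-C6 of compound P turns as well. The end of compound P lies at 0.9 kcal/mol against the start, which counts as level.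

Now we move to the pyrimidine drawing and write down a saddle point 23.5 kcal/mol above the start for compound Q, and beside it a barrier of 20.9 kcal/mol for the way back of compound Q. The second minimum of compound Q sits 2.6 kcal/mol above the first. The side of O10 of compound Q is held by C7 at the start and by C14 at the end. We follow the methyl and the methylene around the axis. At the saddle point both groups on N9 of compound Q lean toward O10, one on each face of the carbonyl plane. At the saddle point the dihedral angle O10-C8-N9-C7 of compound Q comes to 68°; it is about 0° at the start and about 175° at the end. At the saddle point the torsion O10-C8-N9-C14 of compound Q comes to -65°; it is about -160° at the start and about -5° at the end. C8-N9 of compound Q is 1.34 Å at the start, 1.41 Å at the transition state and 1.34 Å at the end. We look at the nitrogen itself next. At the transition state the total of the bond angles around N9 of compound Q comes to about 340°; it is 358° at the start and 360° at the end. Then we check the bond on the other side of the carbonyl carbon. C8-C11 of compound Q is 1.50 Å at the start, 1.49 Å at the saddle point and 1.50 Å at the end. C8-C11 of compound Q turns as well on the way. We also follow the chain toward the cyclohexane ring. The dihedral angle N9-C14-C13-C12 of compound Q goes from about 175° at the start to 99° at the transition state and to about 65° at the end. C14-C13 of compound Q turns as well on the way.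

We set the drawings side by side. From compound P to compound Q the barrier goes up by 6.2 kcal/mol. We look back at the groups around each core. These are different molecules, so a gap in barrier need not come from the axis alone. The benzene ring with its methyl group stands in compound P, the pyrimidine ring with its hydroxyl groups in compound Q. We mark each saddle point on the board as the path we have in hand. A single transition state was computed in each molecule, and more may exist.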